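What can be read off the drawings before any energy is asked for? The diene `[CH2:7]=[CH:4]/[CH:6]=[CH:9]/Br` carries a bromine on C9 and ends in a bare methylene group at C7. The ring alkene of `O=C1CC[CH:5]=[C:8]1Br` has a second bromine on C8, which is also joined to the carbonyl carbon, while C5 bears a hydrogen. C7-C8 forms and C9-C5 forms, giving `O=C1CC[C@H]2[C@H](Br)C=CC[C@@]12Br`. At the transition state the reacting atoms form a ring of six, in the exo shape.

How high should the climb be? The forecaster reasoned that the conjugated ketone would make the ring alkene a good partner. It thought that the bromine on the neighbouring carbon would blunt this in part. The diene's bromine was expected to count for little electronically. The barrier was expected to lie somewhat above that of an unencumbered cycloaddition of this type. The forecaster argued that trading pi bonds for sigma bonds should release much energy, and it thought that the fused bicycle would moderate the release.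

A number needs its convention: unless something else is named, an energy here is an electronic energy at ωB97M-V/def2-TZVP on geometries from B3LYP-D3(BJ)/def2-SVP in the gas phase, and a barrier is counted from the separated molecules. The saddle point then stands at a barrier in electronic energy above the separated molecules at ωB97M-V/def2-TZVP//B3LYP-D3(BJ)/def2-SVP in the gas phase that comes to 21.3 kcal/mol. The blind forecast of 19.0 kcal/mol for the barrier in electronic energy above the separated molecules at ωB97M-V/def2-TZVP//B3LYP-D3(BJ)/def2-SVP in the gas phase came out 2.3 kcal/mol too low. Across the whole step the calculation finds a -45.3 kcal/mol reaction energy in electronic energy between the separate, relaxed molecules of the two sides at ωB97M-V/def2-TZVP//B3LYP-D3(BJ)/def2-SVP in the gas phase. On the reaction energy, the blind forecast of -36.0 kcal/mol for the reaction energy in electronic energy between the separate, relaxed molecules of the two sides at ωB97M-V/def2-TZVP//B3LYP-D3(BJ)/def2-SVP in the gas phase came out 9.3 kcal/mol too high.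

From where is the climb counted? With the other zero one obtains a barrier in electronic energy above the complex of the two partners at ωB97M-V/def2-TZVP//B3LYP-D3(BJ)/def2-SVP in the gas phase that comes to 24.5 kcal/mol. At the level of the geometries, counted from the complex of the two partners the barrier in electronic energy at B3LYP-D3(BJ)/def2-SVP in the gas phase is 4.9 kcal/mol higher than counted from the separated molecules. Keep basis-set superposition in mind: with a double-zeta basis, partners that sit close use each other's basis functions, so the complex and the saddle point both come out a few kcal/mol too low relative to the separated molecules.

What do other levels make of the same geometries? Side by side, on the geometries optimised at B3LYP-D3(BJ)/def2-SVP, the saddle point's and those of the minima on both sides, the barrier in electronic energy above the separated molecules in the gas phase comes to 15.0 kcal/mol at B3LYP-D3(BJ)/def2-SVP, 28.6 kcal/mol at B3LYP/6-31G(d), 15.0 kcal/mol at B3LYP-D3(BJ)/6-31G(d), 19.1 kcal/mol at B3LYP-D3(BJ)/def2-TZVP and 21.3 kcal/mol at ωB97M-V/def2-TZVP. Against the geometry's own level, set against B3LYP-D3(BJ)/def2-SVP, B3LYP/6-31G(d)//B3LYP-D3(BJ)/def2-SVP raises the barrier, counted from the separated molecules, by 13.6 kcal/mol, both in electronic energy in the gas phase. With the triple-zeta basis, set against B3LYP-D3(BJ)/def2-SVP, B3LYP-D3(BJ)/def2-TZVP//B3LYP-D3(BJ)/def2-SVP raises the barrier, counted from the separated molecules, by 4.0 kcal/mol, both in electronic energy in the gas phase.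

What does a medium do? For acetonitrile, going from the gas phase to the SMD (solvation model based on density) continuum model of acetonitrile at B3LYP-D3(BJ)/def2-SVP, in electronic energy, moves the barrier, counted from the separated molecules, by 0.6 kcal/mol, which counts as about the same. For toluene, going from the gas phase to the SMD (solvation model based on density) continuum model of toluene at B3LYP-D3(BJ)/def2-SVP, in electronic energy, raises the barrier, counted from the separated molecules, by 1.2 kcal/mol.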